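In `C[B:3](C)[CH2:4]/[CH:5]=[CH:7]\c1cccc(Cl)c1` the boron atom B3 carries two methyl groups and the methylene carbon C4, and C4 is joined to the alkene carbon C5. The other end of the double bond is C7, which bears one hydrogen atom and a benzene ring with a chlorine atom meta to the point of attachment. C5 bears one hydrogen atom and lies between C4 and C7. The neighbours of C4 are boron, two hydrogen atoms and C5, and the aryl ring is attached directly to the double bond. The reactant has no stereocentre. The product is `C[B:3](C)[C@H:7](c1cccc(Cl)c1)[CH:5]=[CH2:4]`. There B3 carries the same two methyl groups and is bonded to C7, and C7 bears four different groups: hydrogen, the aryl ring, boron and C5. C7 is a stereocentre, drawn as one configuration. C5 and C4 form a vinyl group on C7, with C4 as its methylene end. As drawn, from left to right, this step is a 1,3-borotropic shift of an allylboron compound. Four bonds change in the step, all among B3, C4, C5 and C7. B3-C7 forms and B3-C4 breaks. C4-C5 rises to a double bond, and C5-C7 drops to a single bond. The boron atom passes from one end of the chain of C4, C5 and C7 to the other, and the double bond shifts along the same chain. C5 keeps both of its carbon neighbours and its hydrogen atom. No atom enters or leaves: the step takes one molecule to an isomer, and no hydrogen atom changes its place. The two methyl groups stay on B3 throughout, and boron has three carbon neighbours on each side of the arrow. The ring and its chlorine atom stay on C7. Read as drawn, the boron atom stands on a primary carbon in the reactant and on a secondary carbon bearing the aryl ring in the product. The alkene is disubstituted in the reactant, with the aryl ring on one of its carbons; in the product it is monosubstituted and terminal, and C7 stands between the ring and the double bond. Counted from the minimum at the reactant end of the path, the energies are electronic, at B3LYP-D3(BJ)/def2-SVP in the gas phase; how far a bond has come is measured by the share made of its change in Wiberg bond order from end to end of the path. 16.0 kcal/mol up to the saddle point, +4.6 kcal/mol from end to end of the path. At the saddle point B3-C7 measures 1.84 Å (bond order 0.57) and B3-C4 measures 1.87 Å (bond order 0.54). There the two forming and breaking bonds have come 53% of their way on the mean; in its class, 135 steps computed alike, the median is 54% and eight of ten lie between 49% and 59%: this step lies inside that span. These steps split at their median reaction energy, +4.5 kcal/mol: the less uphill half has its saddle points at a median of 52%, the other half at 54%: 2 points apart, the less uphill half the less far along, but step by step the tie is weak (a correlation of +0.49 between reaction energy and progress; under +0.50): in this class the two halves do not part clearly; this step is of the more uphill half. Three classes, computed alike and ordered by their median reaction energies, each with that median and, behind it, the median of how far the bonds have come at its saddle points: a 1,3-dipolar cycloaddition of a nitrile oxide to a nitrile, 59 steps: -52.5 kcal/mol, 21%; a Wolff rearrangement, 103 steps: -23.2 kcal/mol, 40%; this step's class, 135 steps: +4.5 kcal/mol, 54%. In this step's class the bonds have come within 5 points of the class's median in eight of ten or more of the steps: so much to allow for on a next step of the class. At the more reliable ωB97M-V/def2-TZVP the median reaction energy for the Wolff rearrangement would be about -33 kcal/mol in place of -23.2 kcal/mol.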